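Notes to self, start with the drawing: `C[C:1](C)=[S+:7][O-:4].C[C:5]#[C:9]c1cccc(C#N)c1>>C[C:1]1(C)[S:7][O:4][C:9](c2cccc(C#N)c2)=[C:5]1C`. On the left, C1 carries two methyl groups and is double-bonded to S7, and S7 also carries O4; the formal charges are plus on S7 and minus on O4. In the alkyne, C5 carries a methyl group and C9 carries a phenyl ring with a cyano group meta to the triple bond. Two bonds form, C1-C5 and O4-C9, so a five-membered ring closes through C1, S7, O4, C9 and C5. C1-S7 is double on the left and single on the right. C5-C9 is triple on the left and double on the right.

As drawn, from left to right, this step is a 1,3-dipolar cycloaddition of a sulfine (a thiocarbonyl oxide) to an alkyne.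

At the saddle point the reacting atoms form a ring of five atoms. That saddle point and the minima on both sides were optimised at B3LYP-D3(BJ)/def2-SVP in gas phase, and every other level in these notes is a single point on those same structures. Open questions: how high is the barrier, what is the energy of the whole step, and how far do those two numbers differ from level to level?

Unless something else is named, an energy here is an electronic energy at B3LYP-D3(BJ)/def2-SVP in the gas phase, and a barrier is counted from the separated molecules. The climb to the saddle point comes out as a barrier of 16.0 kcal/mol in electronic energy above the separated molecules at B3LYP-D3(BJ)/def2-SVP in the gas phase. For the whole step the calculation has a -54.6 kcal/mol reaction energy in electronic energy between the separate, relaxed molecules of the two sides at B3LYP-D3(BJ)/def2-SVP in the gas phase.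

Next in line is the same functional with the basis set swapped. This single point yields a barrier of 23.2 kcal/mol in electronic energy above the separated molecules at B3LYP-D3(BJ)/def2-TZVP//B3LYP-D3(BJ)/def2-SVP in the gas phase. The whole step carries a -36.6 kcal/mol reaction energy in electronic energy between the separate, relaxed molecules of the two sides at B3LYP-D3(BJ)/def2-TZVP//B3LYP-D3(BJ)/def2-SVP in the gas phase. Set against B3LYP-D3(BJ)/def2-SVP, B3LYP-D3(BJ)/def2-TZVP//B3LYP-D3(BJ)/def2-SVP raises the barrier, counted from the separated molecules, by 7.2 kcal/mol, both in electronic energy in the gas phase.

Then a second functional on that same basis set, with the structures left as they were. The saddle point now gives a barrier of 22.7 kcal/mol in electronic energy above the separated molecules at PBE0-D3(BJ)/def2-TZVP//B3LYP-D3(BJ)/def2-SVP in the gas phase. For the whole step there is a -44.7 kcal/mol reaction energy in electronic energy between the separate, relaxed molecules of the two sides at PBE0-D3(BJ)/def2-TZVP//B3LYP-D3(BJ)/def2-SVP in the gas phase. Set against B3LYP-D3(BJ)/def2-SVP, PBE0-D3(BJ)/def2-TZVP//B3LYP-D3(BJ)/def2-SVP raises the barrier, counted from the separated molecules, by 6.7 kcal/mol, both in electronic energy in the gas phase.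

A third functional on that basis set comes next. Its single point yields a barrier of 27.2 kcal/mol in electronic energy above the separated molecules at M06-2X/def2-TZVP//B3LYP-D3(BJ)/def2-SVP in the gas phase. The two ends of the step come with a -43.5 kcal/mol reaction energy in electronic energy between the separate, relaxed molecules of the two sides at M06-2X/def2-TZVP//B3LYP-D3(BJ)/def2-SVP in the gas phase. Set against B3LYP-D3(BJ)/def2-SVP, M06-2X/def2-TZVP//B3LYP-D3(BJ)/def2-SVP raises the barrier, counted from the separated molecules, by 11.1 kcal/mol, both in electronic energy in the gas phase.

Last comes a fourth functional, this time back on the basis set of the optimisation. The saddle point gives a barrier of 21.5 kcal/mol in electronic energy above the separated molecules at ωB97X-D/def2-SVP//B3LYP-D3(BJ)/def2-SVP in the gas phase. The whole step carries a -59.6 kcal/mol reaction energy in electronic energy between the separate, relaxed molecules of the two sides at ωB97X-D/def2-SVP//B3LYP-D3(BJ)/def2-SVP in the gas phase. Set against B3LYP-D3(BJ)/def2-SVP, ωB97X-D/def2-SVP//B3LYP-D3(BJ)/def2-SVP raises the barrier, counted from the separated molecules, by 5.5 kcal/mol, both in electronic energy in the gas phase.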